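`Br[C:1]([CH:3]=[CH2:4])=[CH2:5].O=C1C=CC(=O)[CH:2]=[C:6]1F`

The bonds to be made are C4-C2 and C5-C6, here in the fluoro member, `Br[C:1]([CH:3]=[CH2:4])=[CH2:5].O=C1C=CC(=O)[CH:2]=[C:6]1F>>O=C1C=CC(=O)[C@@H:2]2[CH2:4][CH:3]=[C:1](Br)[CH2:5][C@:6]12F`, and no bond is drawn as breaking. The diene `[CH2:4]=[CH:3][C:1](=[CH2:5])Br` brings C4 and C5, its two methylene ends, and the dienophile `O=C1C=CC(=O)[C:6](F)=[CH:2]1` brings C2 and C6. In the same step C3-C1 rises to a double bond, and C3-C4, C1-C5 and C2-C6 drop to single bonds.

The other member differs in one group: its dienophile `O=C1C=CC(=O)[C:6](Br)=[CH:2]1` bears bromine on C6 where the fluoro member bears fluorine. That group sits on an atom that gains a bond, C6, and next to C2, the other carbon of the dienophile that gains one.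

What has to be known? How high is the barrier in each member? Does the change show up at C6 alone, or also at C2? How evenly do the two new bonds grow? Where does the step end?

What follows is electronic energy at ωB97M-V/def2-TZVP on geometries from B3LYP-D3(BJ)/def2-SVP in the gas phase wherever nothing else is named, with each barrier counted from the separated molecules. For this pair of reactions, from the bromo member to the fluoro member the barrier in electronic energy above the separated molecules at ωB97M-V/def2-TZVP//B3LYP-D3(BJ)/def2-SVP in the gas phase goes up by 1.1 kcal/mol, from 14.2 kcal/mol to 15.3 kcal/mol.

One number on the height tells nothing about the structures at the saddle point. What do they look like? The transition state of each member is endo, with its reacting atoms in a ring of six. By bond order is meant the Wiberg bond order in the IAO basis, by charge the IAO charge, at B3LYP-D3(BJ)/def2-SVP. As for the place on the path, the transition state is early in both members.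

The atom to inspect now is C6, the carbon that carries the group and closes C5-C6. What charge does it hold in each member? The charge on C6 at the transition state of the fluoro member, 0.25 e, is more positive than that at the transition state of the bromo member, -0.11 e. Then C2, the carbon of C4-C2: does the swap reach it too? The charge on C2 at the transition state of the fluoro member, -0.21 e, is more negative than that at the transition state of the bromo member, -0.17 e.

And the progress of the forming bonds, with the diene's two ends? The two members are about the same in the mean share of their change in bond order that the two forming bonds have made, the charge on C4 and the charge on C5, all at the transition state. How evenly do the bonds change? The synchronicity at the transition state of the fluoro member, 0.90, is larger than that at the transition state of the bromo member, 0.82.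

Where does the step end? The reaction energy in electronic energy between the separate, relaxed molecules of the two sides at ωB97M-V/def2-TZVP//B3LYP-D3(BJ)/def2-SVP in the gas phase for the bromo member, -47.1 kcal/mol, and that for the fluoro member, -46.9 kcal/mol, are about the same.

A sceptic asks one thing more: what does the barrier look like on the method of the geometries themselves? The barrier in electronic energy above the separated molecules at B3LYP-D3(BJ)/def2-SVP in the gas phase for the bromo member, 7.5 kcal/mol, and that for the fluoro member, 8.4 kcal/mol, are about the same.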